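The question: in the step `O=[C:3]=[C:5](F)F.C[Si](C)(C)C[C:6]#[C:4]C(F)(F)F>>C[Si](C)(C)C[C:6]1=[C:4](C(F)(F)F)[C:5](F)(F)[C:3]1=O`, where partner A is `O=[C:3]=[C:5](F)F`, which bears C3 and C5, and partner B is `C[Si](C)(C)C[C:6]#[C:4]C(F)(F)F`, which bears C4 and C6, how do the new bonds form, and how high is the barrier?

Frontier orbitals open the answer. Partner A has the HOMO of partner A at -6.6 eV at B3LYP-D3(BJ)/def2-SVP and the LUMO of partner A at -2.8 eV at B3LYP-D3(BJ)/def2-SVP. Partner B has the HOMO of partner B at -7.5 eV at B3LYP-D3(BJ)/def2-SVP and the LUMO of partner B at 0.2 eV at B3LYP-D3(BJ)/def2-SVP. Which filled orbital lies closer to which empty one? The gap from the HOMO of partner A to the LUMO of partner B at B3LYP-D3(BJ)/def2-SVP, 6.8 eV, is larger than the gap from the HOMO of partner B to the LUMO of partner A at B3LYP-D3(BJ)/def2-SVP, 4.7 eV.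

Now the structures. As drawn, from left to right, this step is a [2+2] cycloaddition of a ketene with an alkyne to a cyclobutenone.

In partner A, C3 carries the oxygen and is doubly bonded to C5, which bears two fluorine atoms. In partner B, C6 carries the trimethylsilylmethyl group, C4 carries the trifluoromethyl group, and the two are joined by a triple bond. C5-C4 and C3-C6 are the two bonds that form. The product ring has four atoms: C3, C5, C4 and C6. C5-C3 drops to a single bond. C6-C4, a triple bond in partner B, is drawn double in the product.

Three questions remain open. Does the path pass through an intermediate? Do the two new bonds grow at one pace? Where between the two ends does the saddle point lie?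

On the first of these, the path has a single stage. The saddle point has a single imaginary frequency of 315i cm-1, and of the stretching of the two forming bonds in the imaginary mode, C3-C6 makes up 97%. The geometry there settles the contact distances: C3-C6 at the transition state, 1.90 Å, is shorter than C5-C4, 2.66 Å. The ring of the product has C5-C4 at 1.52 Å at the product end of the path and C3-C6 at 1.51 Å.

By bond order is meant the Wiberg bond order in the IAO basis, by charge the IAO charge, at B3LYP-D3(BJ)/def2-SVP. Bond orders give the progress of each contact, and the bond order of C3-C6 at the transition state, 0.38, is larger than that of C5-C4, 0.11. Measured against the product, C3-C6 has covered 39% of the way to its product bond order at the transition state, and C5-C4 has covered 11% of the way to its product bond order. The bonds within each partner stand at a bond order of 1.42 for C5-C3 and a bond order of 2.29 for C6-C4. Along the path C5-C4 lags behind C3-C6, and the step has a synchronicity of 0.45 at the transition state. As for the position on the path, on average the two forming bonds stand at 25% of their change in bond order at the transition state, and the saddle point is early.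

Does charge shift across the forming C3-C6 contact? At C3 the path runs from a charge of 0.33 e on C3 at the reactant end of the path to a charge of 0.27 e on C3 at the transition state. At C6, on the other partner, it runs from a charge of 0.04 e on C6 at the reactant end of the path to a charge of 0.07 e on C6 at the transition state.

That leaves the energy of the crossing and of the ring. Energies are given in electronic energy at ωB97M-V/def2-TZVP//B3LYP-D3(BJ)/def2-SVP in the gas phase and a barrier is counted from the complex of the two partners, unless something else is named. The calculation gives a 14.7 kcal/mol barrier at ωB97M-V/def2-TZVP//B3LYP-D3(BJ)/def2-SVP in the gas phase, in electronic energy, above the complex of the two partners. The step ends with a reaction energy of -70.9 kcal/mol at ωB97M-V/def2-TZVP//B3LYP-D3(BJ)/def2-SVP in the gas phase, in electronic energy, between the minima at the two ends of the path.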